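A: How high is the barrier in this step?

B: Begin with the drawing: `COc1c(Br)cc([CH:2]=[O:6])c(OCc2ccccc2)c1Br.[RuH2:1]<-1<-2(<-[C-]#[O+])<-[P](C)(C)CC[NH:5]2CC[P]1(C)C>>COc1c(Br)cc([CH2:2][O-:6])c(OCc2ccccc2)c1Br.[RuH+:1]<-1<-2(<-[C-]#[O+])<-[NH:5](CC[P]1(C)C)CC[P]2(C)C`, a benzaldehyde carrying bromines, a methoxy group and a benzyloxy group, beside a ruthenium hydride complex. What happens here is the shift of a hydride from a pincer complex of ruthenium to a carbonyl group, as far as the ion pair. In the starting complex Ru1 carries carbon monoxide and an amine pincer with two dimethylphosphino arms. A neural network potential named OrbMol v2 supplied both energies and geometries. The two molecules lie together as a single complex at the start. The remaining steps of the cycle were not computed. By the drawing, C2-H1 forms while Ru1-H1 breaks.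

A: What did the forecast say?

B: The forecaster saw the drawing, the kind of step, the method and a note on the starting form, but no number. The forecaster reasoned that the hydrides sat opposite each other on the metal, each pushing against the other, and it judged H1 loosely held and ready to leave, with the electron-rich phosphine and amine donors adding to this and the carbon monoxide, opposite the amine, removing only a little of that push. It expected the bromines to make C2 more electrophilic and to stabilise the developing alkoxide, and it expected H5 to hydrogen-bond to O6 in the starting complex, tightening as charge built on O6. It judged that the benzyloxy group beside C2 added slight hindrance, while the methyl groups on phosphorus left the approach open. It weighed against this the separation of charges in the gas phase and the empty site left on the metal, yet it reasoned that the remaining hydride stabilised that site and that N5-H5 kept the alkoxide near, and it settled on a low barrier, the start already enjoying the hydrogen bond. It committed to an ion pair slightly downhill of the start, reasoning that the tight contact and the stabilised alkoxide roughly cancelled the cost of separation. It expected the top of the barrier to come early to middling, with Ru1-H1 stretched only modestly and C2-H1 still long.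

A: And the calculation?

B: OrbMol v2 imitates ωB97M-V/def2-TZVPD; a small network trained at that level on similar steps corrected its electronic energies. Electronic energies contain no zero-point energy, and a hydrogen moves in this step. Gas-phase electronic energy is meant, counted from the starting minimum. The step passes through a saddle point 1.2 kcal/mol above the start. Only one starting conformer and arrangement of the partners was followed. On the barrier the forecaster offered 6.0 kcal/mol, which is 4.8 kcal/mol too high. The end lies 4.6 kcal/mol below the start, with a return barrier of 5.8 kcal/mol. On end minus start the forecaster gave -2.0 kcal/mol, which is 2.6 kcal/mol too high. One barrier of the step, forward or back, lies near the error of the method.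

A: What does the top of the barrier look like?

B: At the top of the barrier C2-H1 is 1.69 Å. For C2-H1 at the transition state the forecast came to 1.70 Å, 0.01 Å too long. At the top of the barrier Ru1-H1 measures 1.73 Å. On Ru1-H1 at the saddle point the forecaster said 1.76 Å, which is 0.03 Å too long. At the top of the barrier O6···H5 measures 1.85 Å, and the angle N5-H5-O6 measures 159° at the top of the barrier. N5-H5 is 1.03 Å at the top of the barrier, and O6-C2 measures 1.24 Å at the top of the barrier. The angle Ru1-H1-C2 measures 146° at the top of the barrier, and Ru1-N5 is 2.18 Å at the top of the barrier.

A: And the final form?

B: The step ends at an ion pair, in which O6 is held by H5 on N5. It is not drawn, but at the end H1 is still held by Ru1 as well. No bond lengths are given for the start and the end, as too few were checked.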